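Let us put the whole step on the board and start from what has to change: `CS[CH:7]=[C:1]=O.CSC=[C:6]=[O:5]>>CS/C=[C:6]1/[C@@H:7](SC)[C:1](=O)[O:5]1`. C7-C6 forms, and C1-O5 forms. C7-C1 drops to a single bond, and C6-O5 drops to a single bond. Both molecules on the left are the same ketene, and the labels give each of them its own job. In one, C7 and C1 are the reacting pair, while the outer oxygen on C1 stays where it is. In the other, C6 and O5 are the reacting pair, while C6 keeps its double bond to the carbon that carries the methylthio group. C7 ends up holding its hydrogen and its methylthio group. The product contains a four-membered ring.

As drawn, from left to right, this step is a [2+2] cycloaddition of two ketenes to a 4-alkylidene beta-lactone (the diketene type).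

Now we ask what people mean when they say "the barrier". One saddle point can be quoted as several numbers, all of them correct. So which number do we write up for this one? How high does it stand? How far does that number move when other methods are applied to the same structures? And where does the step end?

We need a convention before any number goes on the board: energies are given in electronic energy at ωB97M-V/def2-TZVP//B3LYP-D3(BJ)/def2-SVP in the gas phase, unless something else is named, and a barrier is counted from the complex of the two partners. For our two ketenes, the calculation gives a barrier in electronic energy above the complex of the two partners at ωB97M-V/def2-TZVP//B3LYP-D3(BJ)/def2-SVP in the gas phase that comes to 24.1 kcal/mol.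

Next we hold the structures still and ask what each method makes of them. With the saddle point and the minima on both sides kept as optimised at B3LYP-D3(BJ)/def2-SVP, the barrier in electronic energy above the complex of the two partners in the gas phase comes to 24.2 kcal/mol at B3LYP-D3(BJ)/def2-SVP, 24.1 kcal/mol at B3LYP/6-31G(d), 21.9 kcal/mol at PBE0-D3(BJ)/def2-SVP, 21.3 kcal/mol at PBE0-D3(BJ)/def2-TZVP and 24.1 kcal/mol at ωB97M-V/def2-TZVP.

Let us take these one at a time, each against the method that produced the geometry. Starting with the first comparison, going from B3LYP-D3(BJ)/def2-SVP to B3LYP/6-31G(d)//B3LYP-D3(BJ)/def2-SVP, in electronic energy in the gas phase, moves the barrier, counted from the complex of the two partners, by 0.1 kcal/mol, which counts as about the same. The second comparison is this one: going from B3LYP-D3(BJ)/def2-SVP to PBE0-D3(BJ)/def2-SVP//B3LYP-D3(BJ)/def2-SVP, in electronic energy in the gas phase, lowers the barrier, counted from the complex of the two partners, by 2.3 kcal/mol. The third goes on the board beneath it: going from B3LYP-D3(BJ)/def2-SVP to PBE0-D3(BJ)/def2-TZVP//B3LYP-D3(BJ)/def2-SVP, in electronic energy in the gas phase, lowers the barrier, counted from the complex of the two partners, by 2.9 kcal/mol.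

That leaves our last question, the ring at the end of the path. For this step we write up a -21.0 kcal/mol reaction energy in electronic energy between the minima at the two ends of the path at B3LYP-D3(BJ)/def2-SVP in the gas phase. Alongside it stands a -23.3 kcal/mol reaction energy in electronic energy between the minima at the two ends of the path at ωB97M-V/def2-TZVP//B3LYP-D3(BJ)/def2-SVP in the gas phase.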